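`C[S@:5]([CH2:6][C:4](C(F)(F)F)=[CH2:2])=[O:1]`

The bond to be made is C2-O1 and the bond to be broken is C6-S5 in the reaction `C[S@:5]([CH2:6][C:4](C(F)(F)F)=[CH2:2])=[O:1]>>C[S:5][O:1][CH2:2][C:4](C(F)(F)F)=[CH2:6]`. The reactant, `[CH2:2]=[C:4]([CH2:6][S@@:5](C)=[O:1])C(F)(F)F`, is a sulfoxide: S5 carries a methyl group, the oxygen O1 and the methylene carbon C6, and it is drawn with a defined configuration. The product, `[CH2:6]=[C:4]([CH2:2][O:1][S:5]C)C(F)(F)F`, is an open chain in which S5 still carries its methyl group, O1 stands between S5 and C2, and no configuration is marked at S5.

The step drawn here, read from left to right, is a [2,3]-sigmatropic rearrangement of an allylic sulfoxide or selenoxide (the Mislow-Evans type).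

In the reactant the allyl unit runs from C6 through C4 to C2: C6 is the methylene carbon bonded to sulfur, C4 is the middle carbon, and C2 is the methylene end of the double bond C2-C4. C2-O1 forms, joining that methylene end to the oxygen. C6-S5 breaks, and the allyl unit is then bound to sulfur through no carbon at all. Three further bonds change as drawn: C4-C6 rises to a double bond, C2-C4 drops to a single bond, and S5-O1 drops to a single bond. The double bond of the allyl unit thus moves from one end of the three carbons to the other. Reactant and product are isomers, and nothing enters or leaves.

Read atom by atom, the change is this. S5 has three neighbours in the reactant and two in the product, the methyl carbon and O1. O1 has one neighbour in the reactant and two in the product. C2 ends as a methylene carbon bonded to O1, and C6 ends as the methylene end of the new double bond. C4 keeps its three neighbours: C2, C6 and the carbon of the trifluoromethyl group.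

As for the groups at the reacting atoms, C4 bears the trifluoromethyl group on both sides of the arrow, so this group stands next to both C2 and C6. C2 and C6 each bear two hydrogens and no further substituent. The methyl group stands on S5 throughout. At the saddle point the reacting atoms O1, S5, C6, C4 and C2 form a ring of five atoms, and its five bonds are the five just named.

Energies are electronic, at B3LYP-D3(BJ)/def2-SVP in the gas phase, counted from the minimum at the reactant end of the path; how far a bond has come means the share made of its change in Wiberg bond order between the path's two ends. The barrier comes to 13.3 kcal/mol, the reaction energy to -8.2 kcal/mol. The saddle point in numbers: C2-O1 2.02 Å (bond order 0.40) and C6-S5 2.41 Å (bond order 0.40). On the mean the two forming and breaking bonds have come 45% of their way at the saddle point; the 96 steps of its class computed alike show a median of 45%, eight of ten between 39% and 49%: this step lies inside that span. Of these steps the half with a reaction energy of -10.2 kcal/mol or under has its saddle points at a median of 43%, the other half at 47%: in this class the bonds have come less far at the saddle points of the more downhill steps; this step is of the less downhill half. Its class beside two others computed alike, in the order of their median reaction energies; each gives that median and the median of how far the bonds have come at the saddle points: 52 steps of the kind a hydroboration of an alkyne by a free monomeric borane, boron and hydrogen adding to one side over four centres: -48.6 kcal/mol, 28%; this step's own class, 96 steps: -10.2 kcal/mol, 45%; 138 steps of the kind a [1,5]-sigmatropic shift of an acyl group around a cyclopentadiene ring: -1.4 kcal/mol, 50%. Eight of ten or more of the steps of this step's class keep within 6 points of its median; allow for as much on a next step of the class; less far the more downhill that next step is. The def2-SVP basis is too small for the bonds of oxidised sulfur. On the same geometries the more reliable ωB97M-V/def2-TZVP gives this step a barrier of 25.1 kcal/mol and a reaction energy of +2.4 kcal/mol. In electronic energy the step is therefore uphill, not downhill. At ωB97M-V/def2-TZVP the median reaction energy for this step's class would be about -1 kcal/mol in place of -10.2 kcal/mol. In solution an allylic sulfoxide is as a rule more stable than its sulfenate, so that rearrangement usually runs slightly uphill.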